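Which bonds have to be made and broken, and between which labelled atoms? Read the step as drawn: `[CH:7]#[N+:1][O-:9].C[C:8]1=[CH:2]CCCC1=O>>C[C@@:8]12C(=O)CCC[C@@H:2]1[CH:7]=[N:1][O:9]2`. The step drawn here, read from left to right, is a 1,3-dipolar cycloaddition of a nitrile oxide to an alkene. What is each molecule? `[CH:7]#[N+:1][O-:9]` is a nitrile oxide: a hydrogen on C7, a triple bond C7-N1, a formal positive charge on N1 and a formal negative charge on O9. `C[C:8]1=[CH:2]CCCC1=O` is a six-membered cyclic ketone with a ring double bond C2-C8. C8 carries a methyl group and is bonded to the ketone carbon; C2 carries one hydrogen and is bonded to a ring methylene. What has to be made? C7-C2 forms at one alkene carbon, and O9-C8 forms at the other. What has to be broken? No bond comes apart outright: C2-C8 drops to a single bond, and C7-N1 is drawn double in `C[C@:8]12[O:9][N:1]=[CH:7][C@H:2]1CCCC2=O`, with the formal charges gone. The new ring runs through C7, N1, O9, C8 and C2, and it shares C2-C8 with the six-membered ring. C2 and C8 are stereocentres in the product.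

Barriers are heights above the separated molecules; every structure stays as optimised in the gas phase; a solvent model changes the energy alone; all barriers rest on electronic energies from B3LYP-D3(BJ)/def2-SVP. For this step a barrier of 9.1 kcal/mol in the gas phase stands beside one of 9.5 kcal/mol in a conductor-like polarizable continuum model of toluene; the shift with the change of medium is +0.4 kcal/mol. Looking at all 1,540 counted steps of this class, eight of ten shifts lie from +0.5 kcal/mol to +1.5 kcal/mol, around a median of +0.9 kcal/mol; this step is one of the counted; it lies below that span. When a further step of the class is taken up, the estimate of the barrier in the conductor-like model of toluene is the value in the gas phase plus 0.9 kcal/mol, plus or minus 0.6 kcal/mol, the span's greatest distance from the median; the margin is on the shift alone, not on how true the continuum model is; at 0.6 kcal/mol the margin is over half of the median's 0.9 kcal/mol: the rule says which way the barrier shifts rather than how far. On the present step 9.1 kcal/mol plus 0.9 kcal/mol comes out at 10.0 kcal/mol; the calculation in the conductor-like model of toluene gives 9.5 kcal/mol, a distance of 0.5 kcal/mol, inside the margin; with nothing added the gap would be 0.4 kcal/mol: on this step the rule does worse than leaving the barrier as it is; the margin goes by the span's longer side, so a step past the end that lies nearer the median may still be inside it.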